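In `[CH3:1][OH:9].FC(F)(F)[C:6](c1ccccc1Cl)=[O:2]>>[CH2:1]=[O:9].FC(F)(F)[C@H:6](c1ccccc1Cl)[OH:2]` the bonds to make are H1-C6 and H9-O2, and the bonds to break are H1-C1 and O9-H9. As drawn, from left to right, this step is an uncatalysed transfer of two hydrogens from an alcohol to a carbonyl group.

The alcohol on the left is methanol. C1 carries three hydrogens, H1 among them, and a single bond to O9, and O9 carries H9. That is the whole molecule: two heavy atoms, and each of them gives up a hydrogen here. The partner is a ketone, `[O:2]=[C:6](c1ccccc1Cl)C(F)(F)F`. Its carbonyl carbon C6 is double-bonded to O2 and has two substituents: a trifluoromethyl group and a benzene ring with chlorine on the ring carbon ortho to the point of attachment. C6 starts with no hydrogen, and O2 has none either. Neither molecule carries a formal charge, and all six bond changes belong to one step as drawn.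

Follow the hydrogens. H1 leaves carbon C1 and ends on carbon C6, a transfer from carbon to carbon. H9 leaves O9 and ends on O2, a transfer from oxygen to oxygen. The two carbon-oxygen bonds trade roles: C1-O9 rises to a double bond, and C6-O2 drops to a single bond.

On the right, C1 and O9 are now formaldehyde, `[CH2:1]=[O:9]`, with two hydrogens remaining on C1. The other product, `[OH:2][C@@H:6](c1ccccc1Cl)C(F)(F)F`, is a secondary alcohol: what is new is the former H1 on C6 and the hydroxyl group made of O2 and the former H9. C6 now bears four different groups, and the structure is drawn as one enantiomer, with its configuration at C6 written out.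

On geometries from B3LYP-D3(BJ)/def2-SVP throughout: electronic energies in the gas phase, with barriers from the separated molecules. This step's barrier is 16.4 kcal/mol at B3LYP-D3(BJ)/def2-SVP and 25.9 kcal/mol at ωB97M-V/def2-TZVP: it moves by +9.5 kcal/mol. The class's own record, 92 steps computed alike: a median move of +9.1 kcal/mol, eight of ten from +8.6 kcal/mol to +9.9 kcal/mol: this step lies inside that span. What to allow for on a next step of this class computed alike: 0.8 kcal/mol around the barrier at B3LYP-D3(BJ)/def2-SVP with the class's median added, as in eight of ten or more of these steps. For this step the sum is 25.5 kcal/mol and the barrier at ωB97M-V/def2-TZVP 25.9 kcal/mol: 0.4 kcal/mol apart, within the allowance; without the median added the miss is 9.5 kcal/mol; this step is itself among the 92 steps counted.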